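In `FC(F)(F)C[CH2:8][N+:5]#[C-:4]>>FC(F)(F)C[CH2:8][C:4]#[N:5]`, the reacting carbon C8 is a methylene group: it carries two hydrogens and is bonded to a neighbouring methylene carbon, which in turn carries the trifluoromethyl group. As drawn, from left to right, this step is a rearrangement of an isocyanide to a nitrile. On the left, C8 is also bonded to N5, and N5 is joined by a triple bond to the terminal carbon C4. The drawing places a formal positive charge on N5 and a formal negative charge on C4, and C4 bears no further substituent. The chain is attached through nitrogen, with N5 bearing C8 on one side and C4 on the other. The three fluorine atoms sit on the carbon two bonds from C8 and three bonds from N5; that carbon and the methylene carbon between it and C8 carry no labels, and none of their bonds appears among those that change. Neither molecule contains a ring, and the two structures are isomers, with the same atoms connected differently. Two bonds change, and both involve C8: C8-N5 breaks and C8-C4 forms. The two hydrogens on C8 and the neighbouring methylene carbon stay attached to it through the drawn change, and C4 and N5 remain joined to each other on both sides of the arrow. The product `[N:5]#[C:4][CH2:8]CC(F)(F)F` has C8-C4 as its new bond: C4 now bears the chain and the triple bond to N5, N5 is the terminal atom, and both atoms are drawn neutral. Both barriers are electronic energies in the gas phase, counted from the reactant at its lowest located minimum, on geometries from B3LYP-D3(BJ)/def2-SVP. From B3LYP-D3(BJ)/def2-SVP to ωB97M-V/def2-TZVP this step's barrier goes from 43.9 kcal/mol to 38.1 kcal/mol: by -5.8 kcal/mol. Eight of ten of the 192 steps of its class computed alike show a move between -5.7 kcal/mol and -4.8 kcal/mol, with a median of -5.0 kcal/mol: this step lies under the lower end of that span. A next step of this class computed alike: its barrier at B3LYP-D3(BJ)/def2-SVP plus the class's median, give or take 0.7 kcal/mol, is what to expect at ωB97M-V/def2-TZVP: it held in eight of ten or more of these steps. Tried on this step: 38.9 kcal/mol expected, 38.1 kcal/mol found at ωB97M-V/def2-TZVP: off by 0.8 kcal/mol, outside the allowance.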